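On seeing `OCc1nnc([S@:7]([CH2:3][CH:8]=[CH2:9])=[O:6])n1-c1ccc(Cl)cc1Cl>>c1cc(cc(Cl)c1-n1c([S:7][O:6][CH2:9][CH:8]=[CH2:3])nnc1CO)Cl`, the forecaster thought at once of the sulfur-oxygen bond. The forecaster reasoned that a strong sulfur-oxygen bond with multiple-bond character would become a weak single bond. The drawing shows a [2,3]-sigmatropic shift of an allyl sulfoxide.

In the reactant, S7 carries O6 through a double bond, and it also carries the triazole ring and the allyl chain, which is attached through C3 and has its double bond between C8 and C9. The triazole ring bears the dichlorophenyl group on nitrogen and the hydroxymethyl group on carbon. In the product, S7 is bonded to O6, O6 is bonded to C9, and the double bond lies between C3 and C8. So C9-O6 forms and C3-S7 breaks, while S7-O6 turns into a single bond, C9-C8 becomes a single bond and C8-C3 becomes double.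

The forecaster expected C3-S7 to be well stretched at the transition state. The forecaster expected the forming C9-O6 to be still long there, set against the finished bond in the product. The forecaster thought the triazole ring would stabilise developing negative charge on the sulfur-oxygen unit. The forecaster reasoned that this would make the sulfur a better leaving group and should lower the barrier. It reasoned that the same ring would also make the oxygen a poorer nucleophile, so the effect on the barrier should stay small.

OrbMol v2 (a neural network potential) supplied both geometries and energies. The measure is gas-phase electronic energy, from the reactant-side minimum, unless noted. Energetically the step comes with a reaction energy of -2.0 kcal/mol from one end of the path to the other. Its saddle point gives a barrier of 24.1 kcal/mol. The blind guess of 20.0 kcal/mol for the barrier was 4.1 kcal/mol too low. The barrier is that of a single initial conformer.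

Bond orders are Wiberg's, from GFN2-xTB. Across the three bonds that shift between single and double, the computation returns a bond order of 1.59 for S7-O6 at the saddle point, a bond order of 1.49 for C8-C3 and a bond order of 1.44 for C9-C8.

Now the new carbon-oxygen bond. The product has C9-O6 measuring 1.44 Å in the path's last minimum. Against that stand a bond order of 0.35 for C9-O6 at the transition state and a C9-O6 distance of 1.98 Å in the transition structure. The guess of 2.10 Å for C9-O6 lay 0.12 Å too long.

The breaking bond remains. The reactant shows C3-S7 of length 1.83 Å at the start of the path. Beside that come a bond order of 0.36 for C3-S7 at the saddle and a C3-S7 distance of 2.38 Å in the transition state. The guess of 2.40 Å for C3-S7 turned out 0.02 Å too long. The potential approximates ωB97M-V/def2-TZVPD. One shift fitted to DFT on steps of this kind lowered the energy of the saddle point by three tenths of a kcal/mol. The sign of the gas-phase reaction energy is no guide to solution, where an allylic sulfoxide is as a rule favoured over its sulfenate, though less so with an electron-poor ring on sulfur.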